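What stands on the reacting atoms of `C[C:2](C)=[CH:8]F.N#Cc1ccc([C:9](=[O:1])[O:6][OH:4])cc1>>C[C:2]1(C)[C@@H:8](F)[O:4]1.N#Cc1ccc([C:9]([OH:1])=[O:6])cc1`? C2 bears two methyl groups, and C8 bears a fluorine and a hydrogen. C2 and C8 are joined by a double bond. In the other molecule, O4 carries H4 and is bonded to O6. O6 is bonded to C9, which has a double bond to O1. A benzene ring is attached to C9, with a cyano group para to it. Which bonds have to change? C2-O4, C8-O4 and H4-O1 form, while O4-H4 and O4-O6 break.

The step drawn here, read from left to right, is an epoxidation of an alkene by a peracid (the Prilezhaev reaction).

What could these groups do to the barrier? The forecaster reasoned that the two methyl groups would push electron density into the double bond and lower the barrier. It thought that the fluorine on C8 would partly offset this. It argued that the cyano group would make O4 more electrophilic and lower the barrier further. As for the energy of the whole step, the forecaster reasoned that a weak oxygen-oxygen bond and the pi bond would be traded for two strong carbon-oxygen bonds. It expected the new ring to cost some of that back.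

What does a barrier count, and from where? Here, unless something else is named, an energy here is an electronic energy at ωB97M-V/def2-TZVP on geometries from B3LYP-D3(BJ)/def2-SVP in the gas phase and a barrier is counted from the separated molecules. How high is the saddle point, then? The calculation gives a barrier of 19.2 kcal/mol above the separated molecules, in electronic energy at ωB97M-V/def2-TZVP//B3LYP-D3(BJ)/def2-SVP in the gas phase. The blind forecast of 14.0 kcal/mol for the barrier in electronic energy above the separated molecules at ωB97M-V/def2-TZVP//B3LYP-D3(BJ)/def2-SVP in the gas phase lies 5.2 kcal/mol under the calculated value.

Is that the only number one may quote for this saddle point? The first correction to ask about is zero-point energy, which yields a barrier of 19.0 kcal/mol above the separated molecules, in electronic energy with zero-point energy at ωB97M-V/def2-TZVP//B3LYP-D3(BJ)/def2-SVP in the gas phase. Enthalpy comes next, with a barrier of 19.1 kcal/mol above the separated molecules, in enthalpy at ωB97M-V/def2-TZVP//B3LYP-D3(BJ)/def2-SVP in the gas phase. The free energy of activation is the difference in free energy between the saddle point and the starting molecules, the quantity that enters a rate expression. For this kind of energy the calculation has a barrier of 30.2 kcal/mol above the separated molecules, in free energy (harmonic, 1 atm) at ωB97M-V/def2-TZVP//B3LYP-D3(BJ)/def2-SVP in the gas phase. A different treatment of the low modes gives a barrier of 31.9 kcal/mol above the separated molecules, in free energy (low modes after Grimme, 1 atm) at ωB97M-V/def2-TZVP//B3LYP-D3(BJ)/def2-SVP in the gas phase. And the standard state? Its change gives a barrier of 28.3 kcal/mol above the separated molecules, in free energy (harmonic, 1 M) at ωB97M-V/def2-TZVP//B3LYP-D3(BJ)/def2-SVP in the gas phase. Both changes at once give a barrier of 30.0 kcal/mol above the separated molecules, in free energy (low modes after Grimme, 1 M) at ωB97M-V/def2-TZVP//B3LYP-D3(BJ)/def2-SVP in the gas phase.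

What happens if the geometries stay and the level changes? The barrier in electronic energy above the separated molecules in the gas phase, always with the saddle point and the minima on both sides as optimised at B3LYP-D3(BJ)/def2-SVP, comes to 7.8 kcal/mol at B3LYP-D3(BJ)/def2-SVP, 21.3 kcal/mol at M06-2X/6-311+G(d,p), 23.3 kcal/mol at M06-2X/def2-TZVP, 11.3 kcal/mol at PBE0-D3(BJ)/def2-SVP and 19.2 kcal/mol at ωB97M-V/def2-TZVP. How far does each stand from the geometry's own level? Set against B3LYP-D3(BJ)/def2-SVP, M06-2X/6-311+G(d,p)//B3LYP-D3(BJ)/def2-SVP raises the barrier, counted from the separated molecules, by 13.5 kcal/mol; both barriers are in electronic energy in the gas phase. Next, set against B3LYP-D3(BJ)/def2-SVP, M06-2X/def2-TZVP//B3LYP-D3(BJ)/def2-SVP raises the barrier, counted from the separated molecules, by 15.5 kcal/mol; both barriers are in electronic energy in the gas phase. Lastly, set against B3LYP-D3(BJ)/def2-SVP, PBE0-D3(BJ)/def2-SVP//B3LYP-D3(BJ)/def2-SVP raises the barrier, counted from the separated molecules, by 3.5 kcal/mol; both barriers are in electronic energy in the gas phase.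

What does a continuum solvent do? The barrier, counted from the separated molecules, falls by 1.6 kcal/mol on the way from the gas phase into a conductor-like polarizable continuum model of acetonitrile, at B3LYP-D3(BJ)/def2-SVP, in electronic energy. In the other solvent, the barrier, counted from the separated molecules, moves by 0.8 kcal/mol on the way from the gas phase into a conductor-like polarizable continuum model of toluene, at B3LYP-D3(BJ)/def2-SVP, in electronic energy: the two values count as about the same. Under a second model, the barrier, counted from the separated molecules, moves by 0.2 kcal/mol on the way from the gas phase into the SMD (solvation model based on density) continuum model of toluene, at B3LYP-D3(BJ)/def2-SVP, in electronic energy: the two values count as about the same.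

Where does the step lead? The path shows a reaction energy of -63.9 kcal/mol between the minima at the two ends of the path, in electronic energy at ωB97M-V/def2-TZVP//B3LYP-D3(BJ)/def2-SVP in the gas phase. The geometry's own level shows a reaction energy of -64.0 kcal/mol between the minima at the two ends of the path, in electronic energy at B3LYP-D3(BJ)/def2-SVP in the gas phase. The separated molecules show a reaction energy of -58.8 kcal/mol between the separate, relaxed molecules of the two sides, in electronic energy at ωB97M-V/def2-TZVP//B3LYP-D3(BJ)/def2-SVP in the gas phase. The blind forecast of -56.0 kcal/mol for the reaction energy in electronic energy between the separate, relaxed molecules of the two sides at ωB97M-V/def2-TZVP//B3LYP-D3(BJ)/def2-SVP in the gas phase lies 2.8 kcal/mol over the calculated value.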